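The bonds to be made and broken stand in the labelled reaction `N#Cc1ccc([C:4]#[N+:10][N-:8][C:5]2=[C:9]([CH3:1])CCC2)cc1>>N#Cc1ccc(/[CH:4]=[N:10]/[N:8]=[C:5]2/CCC[C:9]2=[CH2:1])cc1`: H1-C4 forms and H1-C1 breaks. H1 starts on C1, the methyl carbon attached to C9, and ends on C4, the carbon that carries the benzene ring with its cyano group. The drawing shows further changes in the chain between these two carbons. C1-C9 rises to a double bond, C5-N8 rises to a double bond, and C9-C5 drops to a single bond. N10-C4 is drawn triple on the left and double on the right. In the reactant, N10 carries a formal positive charge and N8 a formal negative charge; the product as drawn carries no formal charges. As drawn, from left to right, this step is a [1,6] shift of hydrogen from a methyl group, cis to the dipole on the far carbon of the vinyl group, to the nitrile carbon of an N-vinyl nitrile imine, giving an azine. This shift is one of two rival steps of this nitrile imine, and this calculation does not show it to beat the other, ring closure to a 4H-pyrazole.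

How high is the barrier of this shift? Which number is meant when the kind of energy changes, and from which minimum is the count made? For the energies here, unless something else is named, barriers are counted from the reactant at its lowest located minimum and given in electronic energy, in the gas phase, at ωB97M-V/def2-TZVP//B3LYP-D3(BJ)/def2-SVP. The transfer of H1 from C1 to C4 has a barrier of 26.1 kcal/mol in electronic energy above the reactant at its lowest located minimum at ωB97M-V/def2-TZVP//B3LYP-D3(BJ)/def2-SVP in the gas phase.

That value is the first rung of a ladder of energy kinds. The second rung carries a barrier of 23.5 kcal/mol in electronic energy with zero-point energy above the reactant at its lowest located minimum at ωB97M-V/def2-TZVP//B3LYP-D3(BJ)/def2-SVP in the gas phase. The enthalpy of activation is the enthalpy of the saddle point minus that of the reactant, which puts zero-point and thermal vibrational energy on top of the electronic energy. For this shift the calculation arrives at a barrier of 22.5 kcal/mol in enthalpy above the reactant at its lowest located minimum at ωB97M-V/def2-TZVP//B3LYP-D3(BJ)/def2-SVP in the gas phase. The next rung brings a barrier of 25.7 kcal/mol in free energy (harmonic, 1 atm) above the reactant at its lowest located minimum at ωB97M-V/def2-TZVP//B3LYP-D3(BJ)/def2-SVP in the gas phase. Going from electronic energy to free energy (harmonic, 1 atm) at B3LYP-D3(BJ)/def2-SVP in the gas phase moves the barrier, counted from the reactant at its lowest located minimum, by 0.4 kcal/mol: the two values count as about the same. A different treatment of the low modes brings a barrier of 25.0 kcal/mol in free energy (low modes after Grimme, 1 atm) above the reactant at its lowest located minimum at ωB97M-V/def2-TZVP//B3LYP-D3(BJ)/def2-SVP in the gas phase. The standard state is the last variable on the ladder. The harmonic treatment then stands at a barrier of 25.7 kcal/mol in free energy (harmonic, 1 M) above the reactant at its lowest located minimum at ωB97M-V/def2-TZVP//B3LYP-D3(BJ)/def2-SVP in the gas phase, and the treatment after Grimme stands at a barrier of 25.0 kcal/mol in free energy (low modes after Grimme, 1 M) above the reactant at its lowest located minimum at ωB97M-V/def2-TZVP//B3LYP-D3(BJ)/def2-SVP in the gas phase.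

What happens to the count when its starting point moves? A further starting point lies on the path itself, namely the minimum at its reactant end. Counted from there, the step has a barrier of 23.6 kcal/mol in electronic energy above the minimum at the reactant end of the path at ωB97M-V/def2-TZVP//B3LYP-D3(BJ)/def2-SVP in the gas phase.

Where does the step lead? It leads to the azine `[CH2:1]=[C:9]1CCC/[C:5]1=[N:8]/[N:10]=[CH:4]/c1ccc(C#N)cc1`, in which C1 is a methylene end on C9 and the former H1 sits on C4. The path has a -23.8 kcal/mol reaction energy in electronic energy between the minima at the two ends of the path at B3LYP-D3(BJ)/def2-SVP in the gas phase. The step has a -31.4 kcal/mol reaction energy in electronic energy between the minima at the two ends of the path at ωB97M-V/def2-TZVP//B3LYP-D3(BJ)/def2-SVP in the gas phase.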